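Start with what sits on the reacting atoms. The reaction as drawn is `[H]/[N:3]=[C:8](\C)N.C[NH:9][CH:1](N)[CH3:4]>>C/[N:9]=[CH:1]\N.C[C:8](N)([NH2:3])[CH3:4]`. In the first molecule C8 carries a methyl group and an amino group, and it is double-bonded to N3, which bears one hydrogen. In the second molecule C1 carries a hydrogen, an amino group and the methyl carbon C4, and its neighbour N9 carries a methyl group and H9. Reading across the arrow: C8-C4 forms, N3-H9 forms, C4-C1 breaks and H9-N9 breaks, while C1-N9 rises to a double bond and C8-N3 drops to a single bond. The methyl carbon C4 and the hydrogen H9 both pass from the second molecule to the first. At the transition state the reacting atoms form a ring of six atoms: H9, N9, C1, C4, C8, N3.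

The forecaster reasoned that one amidine would be consumed and another made. It concluded that the transition state should sit in the middle of the path. The forecaster argued that moving a saturated carbon between two carbons would be the costly part and would fix the height of the barrier. It reasoned that the hydrogen transfer would cost much less than the carbon transfer. A first stage would then carry H9 across essentially to completion, and a second stage would shift the methyl, all through one transition state. C4-C1 should break and C8-C4 should form in concert within that shift, with neither ahead.

Now the calculation. Unless something else is named, an energy here is an electronic energy at B3LYP-D3(BJ)/def2-SVP in the gas phase, and a barrier is counted from the complex of the two partners. The bond orders are of Wiberg's kind, in the IAO basis and the charges are IAO charges.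

Where does the transition state lie? The transition state lies at 45% of the stretch of the path in which the bonds change. The bonds to read there are C8-C4, N3-H9, C4-C1 and H9-N9: at 45% of the stretch of the path in which the bonds change the electronic energy at B3LYP-D3(BJ)/def2-SVP in the gas phase is 62.6 kcal/mol above the complex of the two partners, with C8-C4 at 2.67 Å (bond order 0.20), N3-H9 at 1.27 Å (0.47), C4-C1 at 2.58 Å (0.21), H9-N9 at 1.29 Å (0.44). The blind forecast that the transition state would be central holds: judged by how far the bond changes have come, the transition state is central.

The climb to this point comes out as a barrier in electronic energy above the complex of the two partners at B3LYP-D3(BJ)/def2-SVP in the gas phase that comes to 62.6 kcal/mol. Beside it stands a barrier in electronic energy above the complex of the two partners at ωB97M-V/def2-TZVP//B3LYP-D3(BJ)/def2-SVP in the gas phase that comes to 69.8 kcal/mol. As for the height, the blind forecast of 60.0 kcal/mol for the barrier in electronic energy above the complex of the two partners at B3LYP-D3(BJ)/def2-SVP in the gas phase lies 2.6 kcal/mol under the calculated value.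

Do the bonds change together or one after the other? The blind forecast that the two bonds would change together along the path does not hold: along the path C4-C1 changes before C8-C4. C4-C1 is half changed at 31% of the stretch of the path in which the bonds change, and C8-C4 is half changed at 60% of that stretch. For the hydrogen, along the path H9-N9 and N3-H9 change together. The blind forecast that the path would run in two stages does not hold: the path has a single stage.

Now look at C8-C4 and C4-C1 again: at 75% of the stretch of the path in which the bonds change the electronic energy at B3LYP-D3(BJ)/def2-SVP in the gas phase is 40.4 kcal/mol above the complex of the two partners, with C8-C4 at 2.13 Å (bond order 0.70), N3-H9 at 1.03 Å (0.79), C4-C1 at 2.81 Å (0.01), H9-N9 at 1.73 Å (0.12).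

The point at 75% of that stretch is not the path's end: its energy stands 40.9 kcal/mol above the minimum at the product end of the path. The calculation gives a -0.5 kcal/mol reaction energy in electronic energy between the minima at the two ends of the path at B3LYP-D3(BJ)/def2-SVP in the gas phase.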